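`CC(C)[C@@H:8]([CH2:6][CH:5]=[CH2:3])[CH:2]=[CH2:4]>>CC(C)/[CH:8]=[CH:2]/[CH2:4][CH2:3][CH:5]=[CH2:6]`

`CO[C@@H:8]([CH2:6][CH:5]=[CH2:3])[CH:2]=[CH2:4]>>CO/[CH:8]=[CH:2]/[CH2:4][CH2:3][CH:5]=[CH2:6]`

One class holds both reactions shown: taken from left to right as drawn, either one is a Cope rearrangement.

The single change between the two structures is the group on C8: the isopropyl member carries an isopropyl group there, the methoxy member a methoxy group, bonded through its oxygen. On the left-hand side of each reaction stands an open-chain diene: C8 bears that group and a hydrogen and is bonded to C6 and C2; C6 is bonded to C5, C5 is double-bonded to C3, and C2 is double-bonded to C4. The right-hand side is an open-chain diene with the chain C8, C2, C4, C3, C5, C6. In both reactions C3-C4 forms and C6-C8 breaks. C5-C6 and C8-C2 each rise to a double bond, and C3-C5 and C2-C4 each drop to a single bond. The changed group sits directly on C8 on both sides: on an end of the breaking C6-C8 bond on the left, and on an end of the C8-C2 double bond on the right.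

The same structures, those optimised in the gas phase, are used in both media; two reaction energies within 1.0 kcal/mol of each other are too close to call; otherwise the more negative one is named as the lower; only the medium changes; the reaction energies stay electronic and at B3LYP-D3(BJ)/def2-SVP; both reaction energies are defined alike: the difference between the reactant and the product, each at its lowest located minimum, with the left-hand side subtracted. In the gas phase the isopropyl member shows a reaction energy of -2.7 kcal/mol, the methoxy member one of -4.2 kcal/mol: the methoxy member is lower in reaction energy by 1.5 kcal/mol. The isopropyl member has a reaction energy of -2.8 kcal/mol in a conductor-like polarizable continuum model of toluene, the methoxy member one of -4.3 kcal/mol; the two differ by 1.5 kcal/mol, with the methoxy member the lower. The difference, the methoxy member's reaction energy less the isopropyl member's, is itself a reaction energy: that of a formal exchange, the methoxy member's reaction run forwards and the isopropyl member's run backwards. The step from the gas phase to the conductor-like model of toluene changes the reaction energy of the isopropyl member by -0.1 kcal/mol and that of the methoxy member by -0.1 kcal/mol: the difference stays at -1.5 kcal/mol, the same to the tenth. For this class the count runs over 218 pairs, which draw on 172 reactions: signs aside, the median is 0.1 kcal/mol for a reaction energy's shift and 0.2 kcal/mol for a difference's change, and 0.4 kcal/mol bounds the change in eight pairs out of ten; a lower member is named in the gas phase in 157 pairs; in the conductor-like model of toluene that member stays lower in 153, gives way in none, and the call is too close in 4; that count includes this pair. If the pair is a new one of this class, the difference in the conductor-like model of toluene can be put equal to the one in the gas phase, a rule that is off by 0.4 kcal/mol or less eight times out of ten; of the 157 ranked pairs the ranking survives in 153; for a single reaction energy the median shift, 0.1 kcal/mol, is not above the 0.2 kcal/mol by which a difference changes; what is measured is the change of medium, not the error of the continuum model. In this pair the difference is the same to the tenth at both settings, within the rule's 0.4 kcal/mol; the ranking is the same both times: the methoxy member lies lower in the gas phase and in the conductor-like model of toluene.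

How often such an estimate holds was counted on some computed cases of the class; for further cases it may hold less often.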